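A: In `CC(C)(C)[C:2]1=[CH:4][C@:3]2(C(F)(F)F)[C:5](=O)[O:9][C@H:6]1[CH:7]=[CH:10]2`, two bonds have to break, C3-C5 and C6-O9.

B: And the whole change as drawn?

A: As drawn: `CC(C)(C)[C:2]1=[CH:4][C@:3]2(C(F)(F)F)[C:5](=O)[O:9][C@H:6]1[CH:7]=[CH:10]2>>O=[C:5]=[O:9].CC(C)(C)[c:2]1[cH:6][cH:7][cH:10][c:3](C(F)(F)F)[cH:4]1`. C5 and O9 leave as carbon dioxide, `O=C=O`, and the ring compound that remains is `CC(C)(C)c1cccc(C(F)(F)F)c1`.

B: What holds the two breaking bonds in one molecule?

A: C5 and O9 form a bridge between C3 and C6, across a carbon ring. That ring is drawn with two double bonds, C2-C4 and C7-C10. C3 bears the trifluoromethyl group in every member, and C5 is the carbonyl carbon of the bridge.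

B: Where do the members part ways?

A: At C2. The group there is tert-butyl in `CC(C)(C)C1=C[C@@]2(C(F)(F)F)C=C[C@@H]1OC2=O`, bromo in `O=C1O[C@@H]2C=C[C@@]1(C(F)(F)F)C=C2Br`, oxazol-2-yl in `O=C1O[C@H]2C=C[C@]1(C(F)(F)F)C=C2c1ncco1`, 2-furyl in `O=C1O[C@@H]2C=C[C@@]1(C(F)(F)F)C=C2c1ccco1`, 4-nitrophenyl in `O=C1O[C@@H]2C=C[C@@]1(C(F)(F)F)C=C2c1ccc([N+](=O)[O-])cc1` and methoxy in `COC1=C[C@]2(C(F)(F)F)C=C[C@H]1OC2=O`.

B: How close does that group stand to the reacting atoms?

A: C2 is bonded directly to C6, which carries O9. On its other side C2 is bonded to C4, and C4 to C3. C6 is one bond from C2, and C3 is two bonds from it.

B: Does the group stay on the ring in the product?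

A: Yes. C2 keeps its group in every member, and C4 still links C2 to C3.

B: Can the six be sorted as drawn?

A: By the atom that joins the group to C2. Four join through carbon: tert-butyl through a carbon with three methyl groups, and oxazol-2-yl, 2-furyl and 4-nitrophenyl through a ring carbon. Bromo joins through bromine, methoxy through oxygen.

B: What separates the three ring groups?

A: The oxazol-2-yl and 2-furyl rings have five atoms, and both hold a ring oxygen; the oxazol-2-yl ring holds a nitrogen as well. The 4-nitrophenyl ring has six atoms and carries its nitro group opposite the link to the carbon ring.

B: That is all the drawings can tell us. How high is the barrier for each member?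

A: Barriers are counted from the reactant at its lowest located minimum; unless something else is named they are given in electronic energy, in the gas phase, at ωB97M-V/def2-TZVP//B3LYP-D3(BJ)/def2-SVP. Across the six, in rising order of the barrier in electronic energy above the reactant at its lowest located minimum at ωB97M-V/def2-TZVP//B3LYP-D3(BJ)/def2-SVP in the gas phase: the oxazol-2-yl member, 20.0 kcal/mol, and the 2-furyl member, 20.3 kcal/mol, and the bromo member, 20.3 kcal/mol, and the 4-nitrophenyl member, 20.4 kcal/mol, and the tert-butyl member, 20.4 kcal/mol, about the same; the methoxy member, 21.9 kcal/mol.

B: What is the spread?

A: The series covers a range of 1.9 kcal/mol between the lowest and the highest value of the barrier in electronic energy above the reactant at its lowest located minimum at ωB97M-V/def2-TZVP//B3LYP-D3(BJ)/def2-SVP in the gas phase in the series.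

B: Now one other quantity at a time. What is the reaction energy of each member?

A: Start with a reaction energy of -42.8 kcal/mol in electronic energy between the separate, relaxed molecules of the two sides at ωB97M-V/def2-TZVP//B3LYP-D3(BJ)/def2-SVP in the gas phase for the tert-butyl member. Beside it stands a reaction energy of -47.3 kcal/mol in electronic energy between the separate, relaxed molecules of the two sides at ωB97M-V/def2-TZVP//B3LYP-D3(BJ)/def2-SVP in the gas phase for the bromo member. Among the ring groups there is a reaction energy of -45.5 kcal/mol in electronic energy between the separate, relaxed molecules of the two sides at ωB97M-V/def2-TZVP//B3LYP-D3(BJ)/def2-SVP in the gas phase for the oxazol-2-yl member. Next comes a reaction energy of -45.9 kcal/mol in electronic energy between the separate, relaxed molecules of the two sides at ωB97M-V/def2-TZVP//B3LYP-D3(BJ)/def2-SVP in the gas phase for the 2-furyl member. The six-membered ring gives a reaction energy of -46.0 kcal/mol in electronic energy between the separate, relaxed molecules of the two sides at ωB97M-V/def2-TZVP//B3LYP-D3(BJ)/def2-SVP in the gas phase for the 4-nitrophenyl member. The group joined through oxygen gives a reaction energy of -44.6 kcal/mol in electronic energy between the separate, relaxed molecules of the two sides at ωB97M-V/def2-TZVP//B3LYP-D3(BJ)/def2-SVP in the gas phase for the methoxy member.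

B: And how far apart are C3 and C5 at the saddle point?

A: The optimised structures show a C3-C5 distance of 1.79 Å at the transition state of the tert-butyl member, a C3-C5 distance of 1.82 Å at the transition state of the bromo member and a C3-C5 distance of 1.83 Å at the transition state of the oxazol-2-yl member. The remaining three have a C3-C5 distance of 1.81 Å at the transition state of the 2-furyl member, a C3-C5 distance of 1.81 Å at the transition state of the 4-nitrophenyl member and a C3-C5 distance of 1.79 Å at the transition state of the methoxy member.

B: What do the bond orders add?

A: Bond orders come next. The charges are IAO charges and the bond orders are of Wiberg's kind, in the IAO basis, at B3LYP-D3(BJ)/def2-SVP. On those terms, the transition state is central in all six members.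

B: How evenly do the two bonds change in each member?

A: In the calculation there is a synchronicity of 0.77 at the transition state of the tert-butyl member, a synchronicity of 0.82 at the transition state of the bromo member and a synchronicity of 0.84 at the transition state of the oxazol-2-yl member. Alongside these stand a synchronicity of 0.81 at the transition state of the 2-furyl member, a synchronicity of 0.82 at the transition state of the 4-nitrophenyl member and a synchronicity of 0.77 at the transition state of the methoxy member.

B: Take the tert-butyl member. Which of the two bonds has come further, and how far do they stand on average?

A: At the transition state of the tert-butyl member, C6-O9 is further along than C3-C5. For the pair, on average the two breaking bonds stand at 40% of their change in bond order at the transition state of the tert-butyl member.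

B: And the methoxy member?

A: At the transition state of the methoxy member, C3-C5 is less advanced than C6-O9. For the pair, on average the two breaking bonds stand at 40% of their change in bond order at the transition state of the methoxy member.

B: What charge does C6, the ring atom beside the varied group, carry in each member?

A: The computed structures have C6 with a charge of 0.06 e at the transition state of the tert-butyl member, C6 with a charge of 0.06 e at the transition state of the bromo member and C6 with a charge of 0.07 e at the transition state of the oxazol-2-yl member. The last three show C6 with a charge of 0.06 e at the transition state of the 2-furyl member, C6 with a charge of 0.06 e at the transition state of the 4-nitrophenyl member and C6 with a charge of 0.05 e at the transition state of the methoxy member.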